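The methoxy member: `F[C:6]F.CO[C:2]1=[CH:9]CCCC1=O>>CO[C@:2]12C(=O)CCC[C@H:9]1[C:6]2(F)F`. The methyl member: `F[C:6]F.C[C:2]1=[CH:9]CCCC1=O>>C[C@@:2]12C(=O)CCC[C@@H:9]1[C:6]2(F)F`. The two reactions shown share their class: either one, taken from left to right as drawn, is an addition of a singlet carbene to an alkene (cyclopropanation).

The single change between the two structures is the group on C2: in the methoxy member it is a methoxy group, bonded to C2 through its oxygen atom, and in the methyl member it is a methyl group, bonded to C2 through its carbon atom. The left-hand side of each reaction holds two molecules. One is the carbene, whose carbon atom C6 carries two fluorine atoms. The other is a six-membered ring with a carbonyl group. That ring contains the double bond C2-C9, and C2 is bonded to the carbonyl carbon. The right-hand side of each reaction holds one molecule, in which a three-membered ring is fused to the six-membered ring. The new ring consists of C2, C9 and C6. C6-C2 and C6-C9 are the two new bonds, and C2-C9 drops to a single bond. No bond is drawn as gone. On the right-hand side, C2 is bonded to the group, the carbonyl carbon, C9 and C6. On each side of each reaction the group stands directly on C2, an atom whose bonds change.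

Lower means more negative or less positive, and a lower member is named only where the two differ by more than 1.0 kcal/mol; reactants and products keep their gas-phase structures, and the solvent model is applied to these in a single-point calculation; what is compared throughout is the electronic reaction energy at B3LYP-D3(BJ)/def2-SVP; right-hand side less left-hand side, taken between the separate, relaxed molecules of the two sides: that is either member's reaction energy. In the gas phase the reaction energy of the methoxy member is -47.1 kcal/mol and that of the methyl member -50.6 kcal/mol, so that the methyl member lies 3.5 kcal/mol lower. The methoxy member has a reaction energy of -44.5 kcal/mol in a conductor-like polarizable continuum model of acetonitrile, the methyl member one of -49.6 kcal/mol: the methyl member is lower in reaction energy by 5.1 kcal/mol. The methyl member's reaction energy less the methoxy member's equals the energy of an exchange on paper, in which the methyl member's reaction runs forwards and the methoxy member's backwards. The step from the gas phase to the conductor-like model of acetonitrile changes the reaction energy of the methoxy member by +2.6 kcal/mol and that of the methyl member by +1.0 kcal/mol; with its sign, the difference is -3.5 kcal/mol before and -5.1 kcal/mol after the change, 1.6 kcal/mol apart. In this class, where 106 pairs of 78 reactions are counted, a reaction energy shifts by 0.4 kcal/mol in the median, a difference by 0.2 kcal/mol (sizes only); eight in ten differences change by 0.5 kcal/mol at most; 65 pairs can be ranked in the gas phase, and in the conductor-like model of acetonitrile the ranking is unchanged in 64, reversed in none and lost, as too close, in 1; this pair was itself counted. If a further pair from the class is to be judged, estimate the difference in the conductor-like model of acetonitrile by the one in the gas phase; eight times out of ten the two lie within 0.5 kcal/mol; the ranking is kept in 64 of 65 ranked pairs; for a single reaction energy the median shift is 0.4 kcal/mol, two times the difference's 0.2 kcal/mol or more; what is measured is the change of medium, not the error of the continuum model. In this pair the difference changes by 1.6 kcal/mol, outside the rule's 0.5 kcal/mol; in the gas phase as in the conductor-like model of acetonitrile, the lower reaction energy belongs to the methyl member.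

How often such an estimate holds was counted on some computed cases of the class; for further cases it may hold less often.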